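The forecaster thought at once of a cycloaddition that would close both new bonds in a single event, with no intermediate expected along the way. The drawn structures set the scene. One molecule carries a diazo group next to a dimethylamide carbonyl. The other is a three-membered ring with one double bond. To fix the names, partner A is `CN(C)C(=O)[CH:7]=[N+:8]=[N-:6]`, which bears N6, C7 and N8, and partner B is `[CH:9]1=[CH:3]C1`, which bears C3 and C9. The whole change is `CN(C)C(=O)[CH:7]=[N+:8]=[N-:6].C1[CH:3]=[CH:9]1>>CN(C)C(=O)[C@@H:7]1[N:8]=[N:6][C@@H:9]2C[C@H:3]12`. C7-C3 forms and N6-C9 forms, so a five-membered ring closes onto the three-membered one and the product is bicyclic.

The forecaster reasoned that the small ring would be the deciding factor. Its double bond was expected to sit high in energy and to be an unusually willing partner. The forecaster argued that relief of the ring's tension should make the reaction give off a lot of energy. From that it reasoned that the barrier should be low and that the transition state should come early, with both new bonds still long. The dimethylamide group was thought to pull electron density from the diazo carbon, though the forecaster judged it a weaker pull than an ester would give. On the two new bonds the forecaster expected an uneven picture. It reasoned that the carbon end of the diazo group should carry the larger frontier orbital coefficient, so the carbon-carbon contact should be noticeably shorter than the nitrogen-carbon contact at the saddle point.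

Now to the optimised saddle point, where the amide carbonyl is s-cis to the C7-N8 double bond and the reacting atoms form a ring of five atoms. It has a single imaginary frequency of 459i cm-1. The carbon-carbon contact comes out as C7-C3 at 2.31 Å at the transition state. The forecast of 2.25 Å for C7-C3 is 0.06 Å shorter than the calculated value and counts as a hit. On the nitrogen side the calculation finds N6-C9 at 2.31 Å. For this second distance, the forecast of 2.55 Å for N6-C9 is 0.24 Å longer than the calculated value. The contacts come out equally long, so the guess that the carbon-carbon contact would be noticeably shorter does not hold.

How far have the bonds come at that point? A word on definitions: the bond orders are of Wiberg's kind, in the IAO basis and the charges are IAO charges, at B3LYP-D3(BJ)/def2-SVP. By that measure, C7-C3 has made 28% of its change in bond order at the transition state, and N6-C9 has made 25% of its change in bond order. The old multiple bonds can be read the same way: the ring alkene shows a bond order of 1.62 for C3-C9, and the diazo unit shows a bond order of 2.33 for N8-N6. Across both new bonds, the two forming bonds have made 27% of their change in bond order on average. As to where the saddle point sits on the path, the blind forecast that the transition state would be early holds: this is an early transition state.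

That leaves the energies, and here energies are given in electronic energy at ωB97M-V/def2-TZVP//B3LYP-D3(BJ)/def2-SVP in the gas phase, unless something else is named, and a barrier is counted from the separated molecules. What does it cost to bend each molecule into its shape at the saddle point? In the computed breakdown, the 15.3 kcal/mol of electronic energy to distort partner A, the 6.5 kcal/mol of electronic energy to distort partner B and the electronic interaction energy of -14.2 kcal/mol between them add up to the barrier of 7.6 kcal/mol in electronic energy above the separated molecules at B3LYP-D3(BJ)/def2-SVP in the gas phase. The overall energy change of the cycloaddition is a reaction energy of -59.4 kcal/mol in electronic energy between the separate, relaxed molecules of the two sides at ωB97M-V/def2-TZVP//B3LYP-D3(BJ)/def2-SVP in the gas phase. The climb itself is a barrier in electronic energy above the separated molecules at ωB97M-V/def2-TZVP//B3LYP-D3(BJ)/def2-SVP in the gas phase that comes to 12.0 kcal/mol. The blind forecast of 11.0 kcal/mol for the barrier in electronic energy above the separated molecules at ωB97M-V/def2-TZVP//B3LYP-D3(BJ)/def2-SVP in the gas phase lies 1.0 kcal/mol under the calculated value and counts as a hit.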